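As drawn in `C[C@@H:6]1[C:4](C(=O)C(F)(F)F)=[CH:8][CH2:3][S:5]1(=O)=O>>C/[CH:6]=[C:4](\C(=O)C(F)(F)F)[CH:8]=[CH2:3].O=[S:5]=O`, a methyl group and one hydrogen sit on C6, a trifluoroacetyl group sits on the neighbouring C4, and two doubly bonded oxygens sit on S5. The step drawn here, read from left to right, is a cheletropic loss of sulfur dioxide from a 3-sulfolene to a diene. The reactant holds a ring of five atoms, four of them carbon and one sulfur. Within that ring, S5 is bonded to C6 and to C3, C4 and C8 share the carbon-carbon double bond, C8 carries one hydrogen, and C3 carries two. C6 is a stereocentre of the reactant. The product side holds two separate molecules: an open-chain diene with the trifluoroacetyl group on one of its inner carbons, and sulfur dioxide, made up of S5 and its two oxygens. Two bonds break, C6-S5 and C3-S5, and no bond forms between atoms that were unbonded in the reactant. C6-C4 rises to a double bond, C8-C3 rises to a double bond, and C4-C8 drops to a single bond. The diene's chain runs C6, C4, C8, C3 and finishes in a methylene end at C3. C6 is a stereocentre no longer, and the C6-C4 double bond is drawn with the methyl group on the same side as the trifluoroacetyl group. By reaction energy is meant the difference between the separate, relaxed molecules of the two sides; both levels are run on one set of geometries, from B3LYP-D3(BJ)/def2-SVP; the energies are electronic, in the gas phase. For this step the calculation gives a reaction energy of 12.6 kcal/mol at B3LYP-D3(BJ)/def2-SVP and of 21.0 kcal/mol at ωB97M-V/def2-TZVP; the shift is +8.4 kcal/mol. Over 493 counted steps of this class, the median shift is +8.8 kcal/mol, with eight of ten between +7.6 kcal/mol and +10.1 kcal/mol; among those counted, this step lies inside that span. As to a further step of the class, the estimate of the reaction energy at ωB97M-V/def2-TZVP is the value at B3LYP-D3(BJ)/def2-SVP plus 8.8 kcal/mol, allowing 1.3 kcal/mol (how far that span reaches from its median); that margin is on the change of level alone. Applied to this step, the rule turns 12.6 kcal/mol into 21.4 kcal/mol (plus 8.8 kcal/mol); the value computed at ωB97M-V/def2-TZVP is 21.0 kcal/mol; the difference, 0.4 kcal/mol, is inside the margin.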